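`Cl[C:8]#[N+:1][O-:2].CC(=O)[C:9]1=[CH:5]CCCC1`

Let us take this one bond by bond. Two bonds have to be made here, C8-C9 and O2-C5, and nothing is broken outright. Look at the partners. One is `Cl[C:8]#[N+:1][O-:2]`, a chain of three reacting atoms, C8, N1 and O2, with a chlorine on C8, a formal positive charge on N1 and a formal negative charge on O2. The other is `CC(=O)[C:9]1=[CH:5]CCCC1`, a six-membered ring holding the double bond C9-C5, with an acetyl group on C9 and a hydrogen on C5. The product is `CC(=O)[C@:9]12CCCC[C@H:5]1[O:2][N:1]=[C:8]2Cl`.

What else has to give way? Read it off the drawings. C8-N1 drops to a double bond, and C9-C5 drops to a single bond. C8 ends up attached to the carbon that carries the acetyl group, while O2 ends up on C5. The new ring in the product has five members, O2, N1, C8, C9 and C5, and it shares C9 and C5 with the carbocycle.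

So you have questions to carry along the path. Where on it does the transition state lie? How high is the barrier? And how do the two new bonds stand at each place where we stop?

Two conventions, before any figure appears. On the bookkeeping, by bond order is meant the Wiberg bond order in the IAO basis, by charge the IAO charge. On the energies, energies are given in electronic energy at B3LYP-D3(BJ)/def2-SVP in the gas phase, unless something else is named, and a barrier is counted from the complex of the two partners.

Now walk from the reactant end. At our opening stop, keep your eye on the two gaps that must close, one at the carbon end of the three-atom chain and one at its oxygen end: at 25% of the stretch of the path in which the bonds change the electronic energy at B3LYP-D3(BJ)/def2-SVP in the gas phase is 11.1 kcal/mol above the complex of the two partners, with C8-C9 at 2.31 Å (bond order 0.20), O2-C5 at 2.39 Å (0.18).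

Where is the top? The calculation finds that the transition state lies at 28% of the stretch of the path in which the bonds change. How does that count on the scale of bond change? Here judged by how far the bond changes have come, the transition state is early. How high is it? The path's own figure is a barrier in electronic energy above the complex of the two partners at B3LYP-D3(BJ)/def2-SVP in the gas phase that comes to 11.2 kcal/mol. Single-point energies on the same geometries give a barrier in electronic energy above the complex of the two partners at ωB97M-V/def2-TZVP//B3LYP-D3(BJ)/def2-SVP in the gas phase that comes to 14.6 kcal/mol.

Does the path pause anywhere on the way across? In the computed profile the path runs in one stage.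

What about the halfway marks of the two new bonds? For the carbon end, C8-C9 is half changed at 46% of the stretch of the path in which the bonds change. For the oxygen end, O2-C5 is half changed at 52% of that stretch.

Now move on toward the product end and look again at the same two contacts, and at the energy relative to where you started: at 74% of the stretch of the path in which the bonds change the electronic energy at B3LYP-D3(BJ)/def2-SVP in the gas phase is 12.5 kcal/mol below the complex of the two partners, with C8-C9 at 1.71 Å (bond order 0.81), O2-C5 at 1.91 Å (0.66).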